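Picture what the forecaster had on the desk: two drawn structures, the list of bonds that change, and the question. It had no geometry, no energy, no bond order. You are in the same position for the next few minutes, so look at the drawings with me.

The reactant is `N=[C:8]=[N:6][C:4](=O)[NH2:2]` and the product is `[H]/N=[C:8](/[N:6]=[C:4]=O)[NH2:2]`. What changes between them? The amino nitrogen N2 is bonded to the carbonyl carbon C4 in the reactant and to C8 in the product. So N2-C4 breaks and C8-N2 forms. N6 is bonded to both carbons on either side. The reacting atoms C4, N6, C8 and N2 form a ring of four atoms at the transition state.

How did the forecaster get from there to a barrier? The forecaster reasoned that a migrating group with a lone pair should shift with greater ease than an ordinary group. It pictured the lone pair on N2 attacking C8, which it thought to be strongly electrophilic. The forecaster argued that the step would behave like an intramolecular addition coupled to an elimination. Two costs were expected to remain. The forecaster thought that N2 would have to twist and pyramidalise, giving up its conjugation with the carbonyl group. It also reasoned that the angle at N6 would have to compress to close the small ring. From these costs it guessed its barrier.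

And the look of the transition state? The forecaster expected the two sides to be close in energy, and it concluded that the transition state should be central. N2 was expected to bridge C4 and C8 at distances beyond those of a normal single bond. The forecaster judged the amide bond to be strong, and it thought that the forming bond should be the longer of the two.

Bond orders (Wiberg, IAO basis) and IAO charges are ours, at B3LYP-D3(BJ)/def2-SVP on the geometries of the RGD1 data set. The saddle point and the energies are that set's own: electronic energies at B3LYP-D3/TZVP in the gas phase, each side as the set optimised it. The set assigned the saddle point to this reaction with a trained classifier, and it reports no path followed from it at a DFT level. In the set the step runs the other way round, from the side told here as the product; the barrier at the set's level is counted from the set's own energies of the saddle point and of the side told here as the reactant.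

Now the geometry of the saddle point. The optimised structure has N2-C4 at 1.60 Å at the transition state. For this breaking bond, the forecast of 1.70 Å for N2-C4 was 0.10 Å too long, which counts as a hit. What about the new bond? The same structure shows C8-N2 at 1.76 Å. The forecast of 1.85 Å for C8-N2 was 0.09 Å too long, which counts as a hit.

How far has each bond come? In bond order, N2-C4 has made 38% of its change in bond order, and C8-N2 has made 51% of its change in bond order. The two ring bonds at N6 appear as N6-C4 with a bond order of 1.29 and C8-N6 with a bond order of 1.31. Averaging gives you one figure: on average the two forming and breaking bonds stand at 44% of their change in bond order. On the position of the saddle point: the blind forecast that the transition state would be central holds: this is a central transition state.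

That leaves the energies. Between the two sides the calculation finds a -0.5 kcal/mol reaction energy. The way back has a 39.2 kcal/mol reverse barrier above the product. How high is the climb in the direction we have told? The step has a 38.7 kcal/mol barrier above the reactant. As to that height, the blind forecast of 30.0 kcal/mol for the barrier was 8.7 kcal/mol too low.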